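In `[NH:1]=[CH2:2].C=[C:8](C)[CH:4](NC)[NH2:9]>>[H]/[N:9]=[CH:4]/NC.C=[C:8](C)[CH2:2][NH2:1]` the bonds to make are C2-C8 and N1-H9, and the bonds to break are C8-C4 and H9-N9. Steps of two public data sets, computed anew, with the same pattern of forming, breaking and order-changing bonds between the same elements make up its class.

One reactant, `[CH2:2]=[NH:1]`, is an imine of two heavy atoms: N1 bears one hydrogen, C2 bears two, and C2-N1 is the double bond. The other reactant, `C=[C:8](C)[CH:4]([NH2:9])NC`, is built around C4, which bears one hydrogen, an amino group through N9, a methylamino group, and C8. C8 is an alkene carbon: it carries a methyl group and a double bond to a methylene end, and its remaining bond goes to C4. N9 carries two hydrogens, H9 and one other. No bond of the methylamino group changes, and none of the methyl group on C8; the double bond from C8 to the methylene end is drawn on both sides of the reaction.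

Going round the labels gives N1, C2, C8, C4, N9, H9 and back to N1. At the saddle point these reacting atoms form a ring of six atoms. C4-N9 rises to a double bond and C2-N1 drops to a single bond in the same step.

Two molecules come out. In `[H]/[N:9]=[CH:4]/NC` the new double bond is C4-N9, N9 bears one hydrogen, and C4 bears its hydrogen and the methylamino group. In `C=[C:8](C)[CH2:2][NH2:1]` the new bond is C2-C8, which puts a methylene carbon on the alkene carbon C8, and N1 now bears two hydrogens, the former H9 among them.

Both barriers are electronic energies in the gas phase, counted from the separated molecules, on geometries from B3LYP-D3(BJ)/def2-SVP. Between B3LYP/def2-SVP and B3LYP-D3(BJ)/def2-SVP this step's barrier moves by -6.7 kcal/mol: from 54.7 kcal/mol to 48.0 kcal/mol. In its class, 88 steps computed alike, the same change comes to -7.2 kcal/mol in the median and to between -8.4 kcal/mol and -5.7 kcal/mol in eight of ten: this step lies inside that span. In eight of ten or more of these steps the class's median, added to the barrier at B3LYP/def2-SVP, gave the barrier at B3LYP-D3(BJ)/def2-SVP to within 1.5 kcal/mol: on a next step of the class computed alike allow for that much. For this step too the sum came within the allowance: 47.5 kcal/mol, 0.5 kcal/mol from its barrier at B3LYP-D3(BJ)/def2-SVP; taken as it is, the barrier at B3LYP/def2-SVP misses that at B3LYP-D3(BJ)/def2-SVP by 6.7 kcal/mol; this step is itself among the 88 steps counted. On the same geometries the more reliable ωB97M-V/def2-TZVP gives this step a barrier of 62.1 kcal/mol.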